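Take the bonds that have to be made and broken in `C[C:4]([O:3][CH2:5][C:7](c1ccccc1Cl)=[CH2:9])=[S:8]>>C[C:4](=[O:3])[S:8][CH2:9][C:7](c1ccccc1Cl)=[CH2:5]`: S8-C9 has to form and O3-C5 has to break. The step drawn here, read from left to right, is a concerted [3,3] rearrangement of an O-allylic thiono compound to the S-allylic thiolo compound. What are you looking at on the left? C4 carries a methyl group, a double bond to S8 and a single bond to O3. From O3 you walk to the methylene carbon C5 and on to C7, and C7 has a double bond to the terminal methylene carbon C9. What else sits at C7? A phenyl ring, with a chlorine on the ring carbon next to the one bonded to C7. Now the right side, and you need only what is new. C4-O3 rises to a double bond and S8-C4 drops to a single bond, and S8 now bears C9 as its methylene neighbour. C5-C7 rises to a double bond and C7-C9 drops to a single bond, so C5 is now the terminal methylene carbon. Where do the reacting atoms stand at the saddle point? They form a ring of six atoms, a chair. Both barriers are electronic energies in the gas phase, counted from the reactant at its lowest located minimum, on geometries from B3LYP-D3(BJ)/def2-SVP. This step's barrier reads 29.3 kcal/mol at B3LYP/def2-SVP and 29.0 kcal/mol at B3LYP-D3(BJ)/def2-SVP, a move by -0.3 kcal/mol. The class's own record, 201 steps computed alike: a median move of -2.2 kcal/mol, eight of ten from -3.5 kcal/mol to -1.0 kcal/mol: this step lies over the upper end of that span. Add the class's median to a barrier at B3LYP/def2-SVP: in eight of ten or more of these steps the sum lay within 1.3 kcal/mol of the barrier at B3LYP-D3(BJ)/def2-SVP; on a next step of the class allow for as much. Left as it stands, this step's 29.3 kcal/mol at B3LYP/def2-SVP lies 0.3 kcal/mol from its barrier at B3LYP-D3(BJ)/def2-SVP; the sum with the median, 27.1 kcal/mol, is 1.9 kcal/mol off, outside the allowance; on this step the median added makes the miss larger, not smaller. The 201 steps counted include this step.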